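In `C[C:1]#[N+:5][O-:4].C[C:3](C(F)F)=[O:9]>>C[C:1]1=[N:5][O:4][C@@:3](C)(C(F)F)[O:9]1` you have two bonds to make, C1-O9 and O4-C3. Now look at what stays joined: C1-N5 is drawn triple on the left and double on the right, and O9-C3 drops to a single bond. As drawn, from left to right, this step is a 1,3-dipolar cycloaddition of a nitrile oxide to a carbonyl group. Partner A is `C[C:1]#[N+:5][O-:4]`, which bears C1, O4 and N5, and partner B is `C[C:3](=[O:9])C(F)F`, which bears C3 and O9.

What sits next to the reacting atoms? C1 carries a methyl group, and C3 carries a methyl group and a difluoromethyl group. N5 bears the formal positive charge and O4 the formal negative one. The new ring has five atoms: C1, N5, O4, C3 and O9.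

So what do you ask? How long are the new bonds at the saddle point, and how far has each come? Which partner gives electrons? What does it cost to bend each partner into shape?

Take the geometry. The optimised structure has 1.99 Å for C1-O9 and 2.08 Å for O4-C3 at the transition state. The path runs in one stage, and the saddle point has a single imaginary frequency of 430i cm-1.

How far has each bond come? A word on the scale: the charges are IAO charges and the bond orders are of Wiberg's kind, in the IAO basis, at B3LYP-D3(BJ)/def2-SVP. C1-O9 stands at 27% of its change in bond order at the transition state, and O4-C3 stands at 32% of its change in bond order. The multiple bonds of the two partners show a bond order of 2.17 for C1-N5 and a bond order of 1.54 for O9-C3. This is an early transition state.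

Which partner gives electrons? Partner A has given up 0.11 e of charge at the transition state, and partner B has taken up 0.11 e of charge at the transition state.

Now the energies, and you need the convention: unless something else is named, an energy here is an electronic energy at ωB97M-V/def2-TZVP on geometries from B3LYP-D3(BJ)/def2-SVP in the gas phase and a barrier is counted from the separated molecules. What does the bending cost? The 24.4 kcal/mol of electronic energy to distort partner A, the 6.8 kcal/mol of electronic energy to distort partner B and the electronic interaction energy of -24.1 kcal/mol between them add up to the barrier of 7.1 kcal/mol in electronic energy above the separated molecules at B3LYP-D3(BJ)/def2-SVP in the gas phase.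

How high is the climb, then? For the barrier, the calculation has a barrier that comes to 8.7 kcal/mol above the separated molecules, in electronic energy at ωB97M-V/def2-TZVP//B3LYP-D3(BJ)/def2-SVP in the gas phase. And where does the step end? You arrive at a reaction energy of -42.9 kcal/mol between the separate, relaxed molecules of the two sides, in electronic energy at ωB97M-V/def2-TZVP//B3LYP-D3(BJ)/def2-SVP in the gas phase.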